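`N/[N:2]=[NH+:3]/[CH2-:9].C[CH3:1]`

What stands at the atoms that react? An amino group sits on N2, and a double bond joins N2 to N3. N3 carries one hydrogen and a formal positive charge, and its other neighbour, C9, is a methylene end with a formal negative charge. The partner is ethane, where C1 bears a methyl group and three hydrogens, among them H1. The reaction as drawn is `N/[N:2]=[NH+:3]/[CH2-:9].C[CH3:1]>>C[CH2:1][CH2:9][NH:3][NH:2]N`.

In this step a carbon-carbon bond forms, a hydrogen-nitrogen bond forms, a carbon-hydrogen bond breaks and a nitrogen-nitrogen double bond becomes a single bond; the steps of its class, steps that start from two molecules, taken from a public data set and computed anew, all share this pattern of bonds between the same elements. The class takes in which changing bonds share an atom and leaves out all else in a structure; in size the members go up to 9 non-hydrogen atoms.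

Which atoms meet? The methylene end C9 bonds to C1 of ethane, and C9-C1 is the new carbon-carbon bond. C1-H1 breaks, and H1 goes to N2, where N2-H1 forms. N2-N3 drops to a single bond. At the saddle point the reacting atoms C1, H1, N2, N3 and C9 form a ring of five atoms.

What is new in the product `C[CH2:1][CH2:9][NH:3][NH:2]N`? The two formal charges are gone, the two ethane carbons and C9 now make a propyl chain on N3, and N2 bears the former H1 beside its amino group.

Gas phase, electronic energies, barriers from the separated molecules; the geometries come from B3LYP-D3(BJ)/def2-SVP.

Between B3LYP/def2-SVP and B3LYP-D3(BJ)/def2-SVP this step's barrier moves by -4.9 kcal/mol: from 44.3 kcal/mol to 39.4 kcal/mol. For that change the class's median is -5.6 kcal/mol over 44 steps computed alike; eight of ten lie between -6.8 kcal/mol and -4.4 kcal/mol; this step lies inside that span. For a next step of this class computed alike, add the class's median to its barrier at B3LYP/def2-SVP and allow 1.2 kcal/mol either way for the barrier at B3LYP-D3(BJ)/def2-SVP: in the class itself that held for eight of ten or more of the steps. 4.9 kcal/mol is this step's miss with nothing added, 0.7 kcal/mol its miss with the median added (44.3 kcal/mol gives 38.7 kcal/mol, against 39.4 kcal/mol at B3LYP-D3(BJ)/def2-SVP); the second is within the allowance. This step belongs to the 44 steps counted.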